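`C[C:3](O)=[O:1].C/[CH:4]=[CH:5]/O`

The bonds at stake are C3-C5, O1-C4, C5-C4 and C3-O1, and all four stand in this drawing: `C[C:3](O)=[O:1].C/[CH:4]=[CH:5]/O>>C[C:3]1(O)[O:1][CH:4](C)[CH:5]1O`. In this step a carbon-carbon bond forms, a carbon-oxygen bond forms, a carbon-carbon double bond becomes a single bond and a carbon-oxygen double bond becomes a single bond; the steps of its class, steps that start from two molecules, taken from a public data set and computed anew, all share this pattern of bonds between the same elements. For the class it counts which bonds change and which of them share an atom, nothing else in the molecules; no member has more than 10 non-hydrogen atoms. The first molecule is acetic acid. Its carboxyl carbon C3 carries a methyl group, a hydroxyl group and the doubly bonded oxygen O1. The second molecule is an enol, drawn with its methyl group and its hydroxyl group on opposite sides of the carbon-carbon double bond between C4 and C5. C4 bears the methyl group and one hydrogen, and C5 bears the hydroxyl group and one hydrogen. Neither molecule has a ring and neither carries a charge. The new bond C3-C5 forms between the acid's carbon and the enol carbon with the hydroxyl group. The new bond O1-C4 forms between the acid's doubly bonded oxygen and the enol carbon with the methyl group. C5-C4 drops to a single bond and C3-O1 drops to a single bond. At the saddle point the reacting atoms form a ring of four atoms. The product is an oxetane, its new ring made of C3, O1, C4 and C5. Outside the ring, C3 now bears a methyl group and a hydroxyl group, C4 a methyl group and a hydrogen, and C5 a hydroxyl group and a hydrogen, while O1 bears nothing beyond its two ring neighbours. On geometries from B3LYP-D3(BJ)/def2-SVP throughout: electronic energies in the gas phase, with barriers from the separated molecules. Between B3LYP-D3(BJ)/def2-SVP and ωB97M-V/def2-TZVP this step's barrier moves by +0.7 kcal/mol: from 63.8 kcal/mol to 64.5 kcal/mol. Eight of ten of the 193 steps of its class computed alike show a move between -0.5 kcal/mol and +3.1 kcal/mol, with a median of +1.0 kcal/mol: this step lies inside that span. The class's median move, +1.0 kcal/mol, is smaller than the allowance, so it is the allowance that counts; the barrier at ωB97M-V/def2-TZVP of a next step computed alike is estimated by its barrier at B3LYP-D3(BJ)/def2-SVP with the class's median added, give or take 2.1 kcal/mol: eight of ten or more of the counted steps lay inside. Taken as it is, this step's barrier at B3LYP-D3(BJ)/def2-SVP misses the one at ωB97M-V/def2-TZVP by 0.7 kcal/mol; with the median added it reads 64.8 kcal/mol and misses by 0.3 kcal/mol: within the allowance. The 193 steps counted include this step.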